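Which bonds change in this step, and what does its barrier come to? Start with the drawing, `C=[C:2](/[N:3]=[CH:6]/C)[C:5](C)=O>>C=[C:2]=[N:3][CH:6](C)[C:5](C)=O`, and with what sits at the reacting atoms. C5 is the carbonyl carbon of an acetyl group: it bears the carbonyl oxygen and a methyl group, and its remaining bond runs to C2. C2 carries a terminal methylene on its carbon-carbon double bond and is also bonded to N3. N3 is an imine nitrogen, double-bonded to C6, and C6 bears a hydrogen and a methyl group. In this step, as in every member of its class, a carbon-carbon bond forms, a carbon-carbon bond breaks, a carbon-nitrogen single bond becomes a double bond and a carbon-nitrogen double bond becomes a single bond; the members are steps that start from one molecule, all from two public data sets and recomputed here. For the class it counts which bonds change and which of them share an atom, nothing else in the molecule; no member has more than 10 non-hydrogen atoms. Now take this molecule as it stands. The reactant is an open-chain imine whose nitrogen and acetyl group share the vinyl carbon C2, and C5 and C6 are linked through C2 and N3. C5-C6 forms and C5-C2 breaks. C2-N3 rises to a double bond, and C6-N3 drops to a single bond. At the saddle point, C2, N3, C6 and C5 form a ring of four atoms. What is new in the product is a ketenimine unit, with two double bonds on C2, and an acetyl group on C6, now a saturated carbon. The two barriers are taken from the minimum at the reactant end of the path; one level serves throughout, B3LYP-D3(BJ)/def2-SVP, for geometries and harmonic frequencies too; free energies are for an ideal gas at 1 atm, 298.15 K; in this class one molecule passes through the saddle point. To the electronic barrier are added the changes in zero-point energy and thermal enthalpy and the entropy term, which is minus the temperature times the change in entropy. -2.0 kcal/mol: that is the correction of this step, whose barrier is 79.7 kcal/mol in electronic energy and 77.7 kcal/mol in free energy. Four in five of 139 counted steps of the class show a correction from -4.0 kcal/mol to -0.6 kcal/mol, median -2.2 kcal/mol; this step's correction lies inside that range. On a further step of the class take 2.2 kcal/mol off the electronic barrier and keep a margin of 1.8 kcal/mol: that held in at least four of five counted steps. For this step the median correction gives 77.5 kcal/mol, the computed barrier 77.7 kcal/mol: a gap of 0.2 kcal/mol, inside the margin.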